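One bond has to break and one has to form in `C[N+:9](=[CH2:3])[CH-:6]/[CH:8]=[C:5](/c1ccoc1)[CH3:2]>>C[N:9]([CH3:3])/[CH:6]=[CH:8]\[C:5](c1ccoc1)=[CH2:2]`: H2-C2 breaks and H2-C3 forms. As drawn, from left to right, this step is a [1,6] shift of hydrogen from a methyl group, cis to the dipole on the far carbon of the vinyl group, to the methylene end of a vinyl azomethine ylide, giving an N-methyl-1-aminodiene. The hydrogen H2 leaves the methyl carbon C2, which stands on C5, and arrives at the methylene carbon C3, which stands on the nitrogen N9. A sceptic reads the rest of the drawing before trusting any energy. C2-C5 rises to a double bond, C8-C6 rises to a double bond, C5-C8 drops to a single bond and N9-C3 drops to a single bond. The formal charges on N9 and C6 are gone in the product.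

What has to be known next? How high is the saddle point between the two ends? And when somebody quotes the barrier, which barrier is meant: counted in which kind of energy, and from where? A number has to carry those answers with it. The convention comes first: here the level is ωB97M-V/def2-TZVP//B3LYP-D3(BJ)/def2-SVP in the gas phase, energies are told in electronic energy and a barrier is measured from the minimum at the reactant end of the path, save where something else is named. The calculation finds a 5.7 kcal/mol barrier at ωB97M-V/def2-TZVP//B3LYP-D3(BJ)/def2-SVP in the gas phase, in electronic energy, above the minimum at the reactant end of the path.

What becomes of that figure once the vibration left at the absolute zero of temperature is counted? With this term the step has a 3.9 kcal/mol barrier at ωB97M-V/def2-TZVP//B3LYP-D3(BJ)/def2-SVP in the gas phase, in electronic energy with zero-point energy, above the minimum at the reactant end of the path.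

The next question concerns heat. The enthalpy of activation is the difference in enthalpy between the saddle point and the reactant minimum, which adds the thermal energy of the molecule and the pressure-volume term to the electronic and zero-point terms. For this step the figure is a 3.2 kcal/mol barrier at ωB97M-V/def2-TZVP//B3LYP-D3(BJ)/def2-SVP in the gas phase, in enthalpy, above the minimum at the reactant end of the path.

What does a free energy say? The harmonic treatment answers with a 4.8 kcal/mol barrier at ωB97M-V/def2-TZVP//B3LYP-D3(BJ)/def2-SVP in the gas phase, in free energy (harmonic, 1 atm), above the minimum at the reactant end of the path. A sceptic next asks how much hangs on the handling of the low modes. The altered treatment gives a 4.6 kcal/mol barrier at ωB97M-V/def2-TZVP//B3LYP-D3(BJ)/def2-SVP in the gas phase, in free energy (low modes after Grimme, 1 atm), above the minimum at the reactant end of the path.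

One choice remains, the standard state: a pressure or a concentration? Does that choice touch a step in which one molecule becomes one molecule? On the concentration scale the harmonic treatment gives a 4.8 kcal/mol barrier at ωB97M-V/def2-TZVP//B3LYP-D3(BJ)/def2-SVP in the gas phase, in free energy (harmonic, 1 M), above the minimum at the reactant end of the path. The low-mode treatment on that scale gives a 4.6 kcal/mol barrier at ωB97M-V/def2-TZVP//B3LYP-D3(BJ)/def2-SVP in the gas phase, in free energy (low modes after Grimme, 1 M), above the minimum at the reactant end of the path.

What lies at the product end of the path? The step has a reaction energy of -19.8 kcal/mol at B3LYP-D3(BJ)/def2-SVP in the gas phase, in electronic energy, between the minima at the two ends of the path. The step shows a reaction energy of -24.8 kcal/mol at ωB97M-V/def2-TZVP//B3LYP-D3(BJ)/def2-SVP in the gas phase, in electronic energy, between the minima at the two ends of the path.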